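`COC(=O)C[NH2+:7][BH3-:6].N#CC[N:9]=[CH2:2]`

Two bonds have to be made, H7-N9 and H6-C2, and two have to be broken, H7-N7 and B6-H6, in the reaction on our board: `COC(=O)C[NH2+:7][BH3-:6].N#CC[N:9]=[CH2:2]>>COC(=O)C[NH:7][BH2:6].N#CC[NH:9][CH3:2]`. As drawn, from left to right, this step is a transfer of two hydrogens from an amine borane to an imine.

Let us read the left-hand side slowly. In `COC(=O)C[NH2+:7][BH3-:6]`, N7 carries H7, one further hydrogen, the boron B6 and a methylene that leads to the ester group, and B6 carries H6 and two further hydrogens. N7 bears a formal plus charge and B6 a formal minus charge. In `N#CC[N:9]=[CH2:2]`, N9 is double-bonded to the methylene carbon C2, and its other neighbour is a methylene that leads to the cyano group.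

Now we count hydrogens on the two sides of the arrow. N7 holds two on the left and one on the right. B6 holds three on the left and two on the right. C2 holds two on the left and three on the right. N9 holds none on the left and one on the right. H7 has to leave N7 and land on N9, and H6 has to leave B6 and land on C2. On the right, in `N#CC[NH:9][CH3:2]`, C2-N9 drops to a single bond. In `COC(=O)C[NH:7][BH2:6]` the boron stays on N7, and neither atom carries a formal charge. The ester group and the cyano group stay as drawn on both sides.

The drawing tells us nothing about the climb, so we take the path from the left-hand side to the right-hand side, and we fix our terms for that walk. The setting, unless another is named: electronic energy, B3LYP-D3(BJ)/def2-SVP, the gas phase, with a barrier measured from the complex of the two partners. Bond orders are Wiberg bond orders in the IAO basis.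

We begin by watching H7 and H6, the two atoms in transit, and the four bonds that hold them. At 3% of the stretch of the path in which the bonds change, the electronic energy at B3LYP-D3(BJ)/def2-SVP in the gas phase is 8.8 kcal/mol above the complex of the two partners, with H7-N9 at 1.71 Å (bond order 0.12), H6-C2 at 2.05 Å (0.07), H7-N7 at 1.04 Å (0.77), B6-H6 at 1.24 Å (0.90).

Now the top of the climb. Where does the transition state lie? The transition state lies at 47% of the stretch of the path in which the bonds change. How far have the four bonds come by then? The four forming and breaking bonds have made 37% of their change in bond order at the transition state, on average: by that measure (under 40% early, over 60% late) it is early; where it lies on the way, in per cent of the stretch, is another measure. And how high is the pass? The calculation finds a barrier of 15.5 kcal/mol above the complex of the two partners, in electronic energy at B3LYP-D3(BJ)/def2-SVP in the gas phase. Beside it stands a barrier of 20.7 kcal/mol above the complex of the two partners, in electronic energy at ωB97M-V/def2-TZVP//B3LYP-D3(BJ)/def2-SVP in the gas phase. The path runs in one stage.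

On the other side of the pass we look again at H7-N9, H6-C2, H7-N7 and B6-H6. At 73% of the stretch of the path in which the bonds change, the electronic energy at B3LYP-D3(BJ)/def2-SVP in the gas phase is 6.1 kcal/mol below the complex of the two partners, with H7-N9 at 1.03 Å (bond order 0.79), H6-C2 at 1.14 Å (0.80), H7-N7 at 1.67 Å (0.11), B6-H6 at 1.68 Å (0.15). From the point at 73% of that stretch the energy has 21.6 kcal/mol yet to fall to the minimum at the product end of the path. The calculation gives a reaction energy of -27.7 kcal/mol between the minima at the two ends of the path, in electronic energy at B3LYP-D3(BJ)/def2-SVP in the gas phase.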